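I read the drawing before anything else. The 3-cyanophenyl member is `N#Cc1cccc([C@:4]23O[C@H:5]([CH:3]=[CH:9]2)[C:1](C(F)(F)F)=[C:6]3C(F)(F)F)c1`. The hydrogen member is `FC(F)(F)[C:1]1=[C:6](C(F)(F)F)[C@@H:4]2O[C@H:5]1[CH:3]=[CH:9]2`. Both are oxygen-bridged bicycles. The bridging oxygen links C4 and C5. C1 and C6 each carry a trifluoromethyl group and share a double bond. C3 and C9 share the other double bond.

The step as drawn for the substituted member is `N#Cc1cccc([C@:4]23O[C@H:5]([CH:3]=[CH:9]2)[C:1](C(F)(F)F)=[C:6]3C(F)(F)F)c1>>N#Cc1cccc(-[c:4]2o[cH:5][cH:3][cH:9]2)c1.FC(F)(F)[C:1]#[C:6]C(F)(F)F`. Two bonds must break: C4-C6 and C5-C1. The molecule splits in two, into a furan and the fluorinated alkyne.

Now the one change. It sits on C4. That atom loses a bond in this step, so the group stands directly on a reacting atom. C4 holds hydrogen in one member and a 3-cyanophenyl group in the other. C5 carries hydrogen in both.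

What would a forecaster make of that from the structures alone? The forecaster reasoned that the bridgeheads would take on partial radical or cationic character on the way to the furan. It reasoned that an aryl group on C4 would spread that character into its ring. It argued that the same group would enjoy no such conjugation in the reactant. It thought that the aryl group would also gain conjugation with the finished furan and that part of this gain would be felt at the transition state. The forecaster judged that the cyano group would blunt the ring's donation but would leave the conjugation in place. The forecaster expected the 3-cyanophenyl member to have the lower barrier and guessed the size of the gap.

The level is ωB97M-V/def2-TZVP//B3LYP-D3(BJ)/def2-SVP in the gas phase and the energies are given in electronic energy, unless something else is named; a barrier is counted from the reactant at its lowest located minimum. On the order of the two members, the blind forecast that the 3-cyanophenyl member would have the lower barrier holds: the barrier in electronic energy above the reactant at its lowest located minimum at ωB97M-V/def2-TZVP//B3LYP-D3(BJ)/def2-SVP in the gas phase for the hydrogen member, 37.9 kcal/mol, is higher than that for the 3-cyanophenyl member, 35.8 kcal/mol. The blind forecast of 2.0 kcal/mol for the gap by which the 3-cyanophenyl member would lie below the other, both barriers taken in electronic energy above the reactant at its lowest located minimum at ωB97M-V/def2-TZVP//B3LYP-D3(BJ)/def2-SVP in the gas phase, came out 0.1 kcal/mol too small, which counts as a hit. With the group on C4 changed, the barrier in electronic energy above the reactant at its lowest located minimum at ωB97M-V/def2-TZVP//B3LYP-D3(BJ)/def2-SVP in the gas phase of the 3-cyanophenyl member lies 2.1 kcal/mol below that of the hydrogen member.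

I leave the energies for now and go to each transition state. By bond order is meant the Wiberg bond order in the IAO basis, by charge the IAO charge, at B3LYP-D3(BJ)/def2-SVP. I start at the atom that carries the change: the charge on C4 at the transition state of the hydrogen member, 0.06 e, is more negative than that at the transition state of the 3-cyanophenyl member, 0.21 e. The other end of C4-C6 shows C6 with a charge of -0.10 e at the transition state of the hydrogen member and C6 with a charge of -0.12 e at the transition state of the 3-cyanophenyl member.

Next, the two breaking bonds. At the transition state of the hydrogen member, C5-C1 and C4-C6 are about equally far along. How evenly do the bonds change in each member? The synchronicity at the transition state of the 3-cyanophenyl member, 0.87, is smaller than that at the transition state of the hydrogen member, 1.00. I check the other atoms and the mean progress. The two members are about the same in the mean share of their change in bond order that the two breaking bonds have made, the charge on C5 and the charge on C1, all at the transition state. As for the place on the path, the transition state is late in both members.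

Where does the step end? The reaction energy in electronic energy between the separate, relaxed molecules of the two sides at ωB97M-V/def2-TZVP//B3LYP-D3(BJ)/def2-SVP in the gas phase for the 3-cyanophenyl member, 23.2 kcal/mol, is lower than that for the hydrogen member, 25.8 kcal/mol. One question remains: the same pair at the level of the geometries. The barrier in electronic energy above the reactant at its lowest located minimum at B3LYP-D3(BJ)/def2-SVP in the gas phase for the hydrogen member, 32.3 kcal/mol, is higher than that for the 3-cyanophenyl member, 28.8 kcal/mol.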